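Which bonds have to be made and broken in `Br[c:4]1nc[cH:7][n:3][n:6]1.C[Si](C)(C)OC[C:5]#[CH:2]>>C[Si](C)(C)OC[c:5]1[cH:7]cn[c:4](Br)[cH:2]1.[N:3]#[N:6]`, and what is each molecule on the two sides of this step?

The bonds C4-C2 and C7-C5 form, and the bonds C4-N6 and N3-C7 break. As drawn, from left to right, this step is a Diels-Alder reaction of a triazine or pyridazine with an alkyne in which dinitrogen leaves in the same kinetic step. From the saddle point the path followed at this level leads down to the aromatic ring and dinitrogen and passes the bicyclic adduct's geometry without stopping at a minimum.

Take the molecules one at a time. On the left stands `Br[c:4]1nc[cH:7][n:3][n:6]1`, a bromotriazine: a six-membered ring of three nitrogen atoms and three carbon atoms. Going round that ring from C4, you meet N6, then N3, then C7, then an unlabelled carbon and an unlabelled nitrogen, which is bonded back to C4. C4 carries the bromine atom and C7 carries a hydrogen atom.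

The other reactant, `[CH:2]#[C:5]CO[Si](C)(C)C`, is the trimethylsilyl ether of propargyl alcohol, a terminal alkyne. C2 carries a hydrogen atom. C5 carries a methylene group, whose oxygen is bonded to a silicon atom with three methyl groups.

On the right stands `C[Si](C)(C)OC[c:5]1[cH:7]cn[c:4](Br)[cH:2]1`, a pyridine: a six-membered ring of one nitrogen atom and five carbon atoms. The four labelled carbons make an unbroken chain in this ring, C4, C2, C5, C7, and the unlabelled carbon and the nitrogen complete it. C2 lies between C4, with its bromine atom, and C5, with its silyl ether side chain. C2-C5, the triple bond of the alkyne on the left, is a bond of the pyridine ring on the right. The second product, `[N:3]#[N:6]`, is dinitrogen, made of N3 and N6, and N6-N3 is drawn there as a triple bond.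

Electronic energies in the gas phase are used throughout; the two levels differ in how the energy is computed, not in the structures: the geometries are those of B3LYP-D3(BJ)/def2-SVP; reaction energies are differences between the separate, relaxed molecules of the two sides. At B3LYP-D3(BJ)/def2-SVP this step's reaction energy is -105.8 kcal/mol; at ωB97M-V/def2-TZVP it is -107.0 kcal/mol, a shift of -1.2 kcal/mol. Among the 296 steps counted for this class, the shift has a median of -1.8 kcal/mol, eight of ten from -2.9 kcal/mol to -1.0 kcal/mol; this step is not among those counted; it lies inside that span. Given a further step of the class, take 1.8 kcal/mol off its reaction energy at B3LYP-D3(BJ)/def2-SVP to estimate the one at ωB97M-V/def2-TZVP, with a margin of 1.1 kcal/mol (how far that span reaches from its median); that margin is on the change of level alone; 1.1 kcal/mol of margin on a median of 1.8 kcal/mol is more than half: what carries to a further step is the direction of the shift more than its size. Applied to this step, the rule turns -105.8 kcal/mol into -107.6 kcal/mol (less 1.8 kcal/mol), where ωB97M-V/def2-TZVP gives -107.0 kcal/mol, a gap of 0.6 kcal/mol, inside the margin; if the 1.8 kcal/mol is left out, the gap comes to 1.2 kcal/mol.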